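In `[BH3-:1][NH3+:8].C/[N:3]=[CH:5]/c1cccc(Cl)c1>>[BH2:1][NH2:8].C[NH:3][CH2:5]c1cccc(Cl)c1`, the bonds H8-N3 and H1-C5 have to be made and the bonds H8-N8 and B1-H1 broken. As drawn, from left to right, this step is a transfer of two hydrogens from an amine borane to an imine. The amine borane `[BH3-:1][NH3+:8]` has B1 bonded to N8, with three hydrogens on each of these two atoms; B1 carries a formal negative charge and N8 a formal positive one. H8 is one of the hydrogens on N8, and H1 is one of those on B1. The imine `C/[N:3]=[CH:5]/c1cccc(Cl)c1` has a double bond between C5 and N3. N3 bears a methyl group, and C5 bears one hydrogen and a benzene ring with a chlorine meta to the ring carbon joined to C5. H8 passes from N8 to N3, and H1 passes from B1 to C5. C5-N3 drops to a single bond. In the amine `C[NH:3][CH2:5]c1cccc(Cl)c1`, N3 then bears the methyl group, C5 and the former H8, and C5 is a methylene carbon. In `[BH2:1][NH2:8]`, B1 and N8 each carry two hydrogens, and the drawing shows neither atom with a formal charge. The geometries are those optimised in the gas phase, and a solvent model enters by single-point energies on them; every barrier here is an electronic energy at B3LYP-D3(BJ)/def2-SVP; the zero of every barrier is the separated molecules. This step's barrier is 6.8 kcal/mol in the gas phase and 12.1 kcal/mol in a conductor-like polarizable continuum model of toluene; that makes a shift of +5.3 kcal/mol. In the class as counted, 117 steps, a median shift of +5.2 kcal/mol is found, and a span of +3.7 kcal/mol to +6.1 kcal/mol for eight of ten; this step, itself counted, lies within that span. Turning to a further step of this class, its barrier in the gas phase plus 5.2 kcal/mol stands for the one in the conductor-like model of toluene, plus or minus 1.5 kcal/mol (so far does the span reach from its median); the margin tells how well the one medium's barrier can stand in for the other's, nothing on the continuum model's accuracy. For the step at hand, 6.8 kcal/mol plus 5.2 kcal/mol gives 12.0 kcal/mol; in the conductor-like model of toluene the calculation finds 12.1 kcal/mol, so that 0.1 kcal/mol lies between the two, inside the margin; the barrier in the gas phase, left as it is, lies 5.3 kcal/mol from the value computed in the conductor-like model of toluene. With the geometries unchanged, a better level, ωB97M-V/def2-TZVP, gives this step a gas-phase barrier of 13.8 kcal/mol.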